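`CC[C:8](C)=[C:7]=O.CC(C)[CH:4]=[O:5]>>CC[C@:8]1(C)[C:7](=O)[O:5][C@H:4]1C(C)C`

`C[C:8](F)=[C:7]=O.CC(C)[CH:4]=[O:5]>>CC(C)[C@@H:4]1[C@@:8](C)(F)[C:7](=O)[O:5]1`

Each of the two reactions drawn here, read from left to right, is a [2+2] cycloaddition of a ketene with a carbonyl compound to a beta-lactone.

One group differs between the two structures: the ethyl member has an ethyl group on C8 of the ketene, and the fluoro member has a fluorine atom on that same carbon. Everything else is shared. In both members C8 also bears a methyl group and is double-bonded to C7, the central ketene carbon, which in turn carries a doubly bonded oxygen. The partner in both members is the same aldehyde, isobutyraldehyde: C4 is its carbonyl carbon, with one hydrogen and an isopropyl group, and O5 is its carbonyl oxygen. Two new bonds form, C8-C4 and C7-O5. C8-C7 drops to a single bond, and C4-O5 drops to a single bond. Nothing leaves either molecule: every atom of both partners ends up in the product. The changed group stands directly on C8, an atom that gains a bond, and stays there in the product. Each product is a four-membered lactone ring. Going round it, the ring atoms are C8, C7, O5 and C4. C7 keeps its outer oxygen as the lactone carbonyl, C4 keeps the isopropyl group, and C8 ends up holding the methyl group and the changed group.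

The energies at both levels rest on the geometries optimised at B3LYP-D3(BJ)/def2-SVP; the barriers are given in electronic energy, in the gas phase; both members' barriers are counted from the separated molecules; no lower barrier is named where the two lie within 1.0 kcal/mol.

The ethyl member's barrier stands at 21.7 kcal/mol and the fluoro member's at 15.3 kcal/mol at B3LYP-D3(BJ)/def2-SVP; between the two lies a gap of 6.4 kcal/mol, the fluoro member being the lower.

For the ethyl member the barrier at B3LYP-D3(BJ)/def2-TZVP is 24.5 kcal/mol, for the fluoro member it is 19.0 kcal/mol, a gap of 5.5 kcal/mol with the fluoro member as the lower.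

The ethyl member's barrier moves by +2.8 kcal/mol from B3LYP-D3(BJ)/def2-SVP to B3LYP-D3(BJ)/def2-TZVP, the fluoro member's by +3.7 kcal/mol: the gap (the fluoro member's barrier less the ethyl member's) goes from -6.4 kcal/mol to -5.5 kcal/mol and so moves by 0.9 kcal/mol.

Among 461 counted pairs that 357 reactions of the class form, a barrier's move has a median size of 2.8 kcal/mol, a gap's move one of 0.4 kcal/mol, and eight of ten gaps move by no more than 0.8 kcal/mol; the order that is called at B3LYP-D3(BJ)/def2-SVP, in 338 pairs, stands at B3LYP-D3(BJ)/def2-TZVP in 323, is turned round in none and is too close to call in 15; this pair is one of those counted.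

When a further pair of the class is taken up, what the gap is at B3LYP-D3(BJ)/def2-SVP serves as the estimate at B3LYP-D3(BJ)/def2-TZVP, and eight of ten stay within 0.8 kcal/mol of that; a barrier by itself moves by 2.8 kcal/mol in the median, at least twice as far as a gap (0.4 kcal/mol); how true either level is lies outside these numbers.

For this pair the gap's move is 0.9 kcal/mol: beyond the 0.8 kcal/mol that covers eight cases of ten; the pair's order holds: the fluoro member has the lower barrier at B3LYP-D3(BJ)/def2-SVP and at B3LYP-D3(BJ)/def2-TZVP.

How often such an estimate holds was counted on some computed cases of the class; for further cases it may hold less often.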